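`O=[S:8]1(=O)[CH2:5][CH:2]=[CH:4][C:6](c2c(F)c(F)c(F)c(F)c2F)=[CH:1][CH2:10]1>>O=[S:8]=O.Fc1c(F)c(F)c(/[C:6](=[CH:4]/[CH:2]=[CH2:5])[CH:1]=[CH2:10])c(F)c1F`

`O=[S:8]1(=O)[CH2:5][CH:2]=[CH:4][C:6](c2ccccc2)=[CH:1][CH2:10]1>>O=[S:8]=O.c1ccc(/[C:6](=[CH:4]/[CH:2]=[CH2:5])[CH:1]=[CH2:10])cc1`

The two reactions shown share their class: either one, taken from left to right as drawn, is a cheletropic loss of sulfur dioxide from a 2,7-dihydrothiepine 1,1-dioxide to a hexa-1,3,5-triene whose middle double bond is cis along the chain.

The single change between the two structures is the group on C6: a pentafluorophenyl group in the pentafluorophenyl member and a phenyl group in the phenyl member, with five hydrogen atoms on the aryl ring in place of the five fluorine atoms. In each member the left-hand side is one molecule, built on a seven-membered ring that contains one sulfur atom bearing two oxygen atoms. Around that ring the atoms run S8, C5, C2, C4, C6, C1, C10 and back to S8, with double bonds at C2-C4 and C6-C1. The right-hand side of each member holds two molecules: sulfur dioxide and an open chain of six carbon atoms that carries the aryl group. For both reactions the account of the bonds is the same. C5-S8 and C10-S8 break, and S8 stays with its two oxygen atoms. C5-C2, C4-C6 and C1-C10 each rises to a double bond, and C2-C4 and C6-C1 each drops to a single bond. The changed group sits on C6 on both sides, an atom whose own bonds change, as C4-C6 and C6-C1 both end there. The bonds that break lie further off: C1 stands between C6 and C10, while C4 and C2 stand between C6 and C5. On the right-hand side C6 is an inner atom of the chain, and C5 and C10 are its two ends.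

Both reaction energies are defined alike: the difference between the separate, relaxed molecules of the two sides, with the left-hand side subtracted; the reaction energies compared are electronic ones, from the single level B3LYP-D3(BJ)/def2-SVP; the structures of reactants and products were optimised once, in the gas phase, and both media use them; a difference of 1.0 kcal/mol or less is too close to call; above that, the lower reaction energy is the more negative or less positive one.

Taken in the gas phase, the reaction energy is 12.0 kcal/mol in the pentafluorophenyl member's case and 14.0 kcal/mol in the phenyl member's, so that the pentafluorophenyl member lies 2.0 kcal/mol lower.

The reaction energies in a conductor-like polarizable continuum model of acetonitrile are 14.7 kcal/mol (the pentafluorophenyl member) and 17.0 kcal/mol (the phenyl member); the two differ by 2.3 kcal/mol, with the pentafluorophenyl member the lower.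

Subtracting the pentafluorophenyl member's reaction energy from the phenyl member's gives the energy of a formal exchange: the phenyl member's reaction forwards, the pentafluorophenyl member's backwards.

On going from the gas phase to the conductor-like model of acetonitrile the reaction energy of the pentafluorophenyl member shifts by +2.7 kcal/mol, the one of the phenyl member by +3.0 kcal/mol; the difference between the two changes by 0.3 kcal/mol, from +2.0 kcal/mol to +2.3 kcal/mol.

Within the class (128 counted pairs from 92 reactions), the median shift of a reaction energy is 3.0 kcal/mol in size, the median change of a difference 0.4 kcal/mol; eight in ten differences change by 0.7 kcal/mol or less; a lower member is named in the gas phase in 82 pairs; in the conductor-like model of acetonitrile that member stays lower in 70, gives way in none, and the call is too close in 12; that count includes this pair.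

In the case of one more pair from this class, the difference in the gas phase serves as the estimate in the conductor-like model of acetonitrile, to within 0.7 kcal/mol eight times out of ten; the ranking is kept in 70 of 82 ranked pairs; for a single reaction energy the median shift is 3.0 kcal/mol, two times the difference's 0.4 kcal/mol or more; the counts compare one setting with the other and give no verdict on the continuum model.

Held against that rule, this pair's difference changes by 0.3 kcal/mol, within the rule's 0.7 kcal/mol; and the pentafluorophenyl member keeps the lower reaction energy from the gas phase to the conductor-like model of acetonitrile.

How often such an estimate holds was counted on some computed cases of the class; for further cases it may hold less often.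

For steps of this kind the more reliable ωB97M-V/def2-TZVP puts the gas-phase reaction energy about 7 kcal/mol higher than B3LYP-D3(BJ)/def2-SVP does.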